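`CC(C)/[CH:8]=[S+:7]/[O-:1].CC/[CH:6]=[CH:2]/C>>CC[C@@H:6]1[C@@H:8](C(C)C)[S:7][O:1][C@H:2]1C`

`CC(C)/[CH:8]=[S+:7]/[O-:1].C/[CH:2]=[CH:6]/c1ccoc1>>CC(C)[C@@H:8]1[S:7][O:1][C@H:2](C)[C@H:6]1c1ccoc1`

Each of the two reactions drawn here, read from left to right, is a 1,3-dipolar cycloaddition of a sulfine (a thiocarbonyl oxide) to an alkene.

Both reactions start from the same sulfine, in which C8 carries an isopropyl group and a hydrogen and is doubly bonded to S7. S7 bears a formal positive charge and is singly bonded to O1, which bears a formal negative charge. The atoms C8, S7 and O1 form the dipole, with C8 and O1 as its two ends. Each partner is an alkene drawn trans, with the double bond C6-C2 and a methyl group on C2. In both reactions two bonds form, C8-C6 and O1-C2, and no bonded pair of atoms comes apart. C8-S7 drops to a single bond, and C6-C2 drops to a single bond. The one group that differs is the substituent on C6, an atom on which a new bond forms. In the ethyl member this group is an ethyl chain. In the 3-furyl member it is a five-membered furan ring, joined to C6 through a ring carbon that is not bonded to the ring oxygen. The product of each member is a neutral five-membered ring running O1, S7, C8, C6, C2 and back to O1, with the isopropyl group on C8, the methyl group on C2 and the varied group on C6.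

No lower barrier is named where the two lie within 1.0 kcal/mol; the kind of energy and the medium stay the same throughout: electronic energy, in the gas phase; no structure is optimised anew for either level: the geometries are those of B3LYP-D3(BJ)/def2-SVP; the two barriers have one kind of zero: the separated molecules.

The ethyl member comes to a barrier of 8.1 kcal/mol at B3LYP-D3(BJ)/def2-SVP, the 3-furyl member to one of 6.9 kcal/mol: the 3-furyl member has the lower one, by 1.2 kcal/mol.

At B3LYP-D3(BJ)/def2-TZVP the barrier is 16.5 kcal/mol for the ethyl member and 16.1 kcal/mol for the 3-furyl member: 0.4 kcal/mol apart, and so too close to call.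

Set against B3LYP-D3(BJ)/def2-SVP, B3LYP-D3(BJ)/def2-TZVP moves the ethyl member's barrier by +8.4 kcal/mol and the 3-furyl member's by +9.2 kcal/mol; the gap between the two, counted as the 3-furyl member's barrier less the ethyl member's, changes from -1.2 kcal/mol to -0.4 kcal/mol, by 0.8 kcal/mol.

Among 436 counted pairs that 356 reactions of the class form, the median size of a barrier's move is 9.1 kcal/mol, that of a gap's move 0.9 kcal/mol; 1.5 kcal/mol or less holds for eight of ten gaps; where the gap is called at B3LYP-D3(BJ)/def2-SVP, in 297 pairs, the order holds at B3LYP-D3(BJ)/def2-TZVP in 243, turns in none and is too close to call in 54; this pair is among those counted.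

Should a further pair of this class come up, the gap at B3LYP-D3(BJ)/def2-SVP stands for the gap at B3LYP-D3(BJ)/def2-TZVP, give or take 1.5 kcal/mol in eight cases of ten; a barrier by itself moves by 9.1 kcal/mol in the median, at least twice as far as a gap (0.9 kcal/mol); the 1.5 kcal/mol comes from the spread of the gaps' moves and holds nothing of the error of either level.

This pair's gap moves by 0.8 kcal/mol, within the 1.5 kcal/mol that eight of ten keep; the pair's order, called at B3LYP-D3(BJ)/def2-SVP, comes too close to call at B3LYP-D3(BJ)/def2-TZVP.

How often such an estimate holds was counted on some computed cases of the class; for further cases it may hold less often.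

The members are compared by their endo transition states, and the exo ones are left out. Endo and exo go by the alkene's methyl group here, and not by the group that is varied.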